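Let us start with what is drawn. The reactant is `[H]/N=C\C(=O)C(O)=C(N)N`, and with labels it reads `[H]/N=[CH:7]\[C:4](=[O:5])[C:2](O)=[C:9](N)N`. C7 is the carbon of an imine group and bears one hydrogen. It is bonded to C4, the carbonyl carbon, whose oxygen is O5. C4 is bonded to C2, which carries a hydroxyl group and is drawn with a double bond to C9. C9 carries two amino groups. The product is `[H]/N=[CH:7]\[C:9](N)(N)[C:2](O)=[C:4]=[O:5]`. Comparing the two drawings, C9-C7 forms and C4-C7 breaks. In the same step C2-C4 rises to a double bond and C2-C9 drops to a single bond. The imine carbon thus moves from one end of a three-carbon chain to the other end, with C2 in the middle, and the reacting atoms C7, C4, C2 and C9 close a ring of four atoms at the transition state.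

Now, what would one say with only these drawings in hand? The forecaster mistakenly reasoned that C9 would act as a nucleophilic carbon, since two amino groups sit on it; in fact those groups make the far carbon of the double bond, C2, the nucleophilic one. It reasoned that C7 would be electrophilic and could accept the supposed attack by C9 while its link to C4 lengthens. The forecaster pictured an internal displacement at C7 across the small ring. It expected the breaking to run ahead of the forming, since C7 should become available to C9 only once C4 has begun to depart. The forecaster thought that both changes would belong to one event with no intermediate. The forecaster judged that the product should lie above the reactant, so the transition state should come late. The forecaster argued that the swing of C7 over C2 should cost a good deal of energy.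

Before we walk the path we fix two conventions. For the bonds, bond orders are Wiberg bond orders in the IAO basis. For the heights, energies are given in electronic energy at B3LYP-D3(BJ)/def2-SVP in the gas phase, unless something else is named, and a barrier is counted from the minimum at the reactant end of the path.

We look at the two bonds to C7 at a point on the reactant side of the top: 25% into the stretch of the path in which the bonds change, the electronic energy at B3LYP-D3(BJ)/def2-SVP in the gas phase stands at 57.8 kcal/mol above the minimum at the reactant end of the path; C9-C7 is 2.32 Å long (bond order 0.08), C4-C7 is 1.72 Å long (0.76).

What stands at the top? The calculation gives a barrier of 69.6 kcal/mol in electronic energy above the minimum at the reactant end of the path at B3LYP-D3(BJ)/def2-SVP in the gas phase. On the same geometries it gives a barrier of 70.0 kcal/mol in electronic energy above the minimum at the reactant end of the path at ωB97M-V/def2-TZVP//B3LYP-D3(BJ)/def2-SVP in the gas phase. On the height: the blind forecast of 38.0 kcal/mol for the barrier in electronic energy above the minimum at the reactant end of the path at B3LYP-D3(BJ)/def2-SVP in the gas phase came out 31.6 kcal/mol too low.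

Where along the bond changes does the top lie? On the position: the blind forecast that the transition state would be late does not hold: judged by how far the bond changes have come, the transition state is central.

Next we look at the same two bonds on the product side of the top: 73% into the stretch of the path in which the bonds change, the electronic energy at B3LYP-D3(BJ)/def2-SVP in the gas phase stands at 64.0 kcal/mol above the minimum at the reactant end of the path; C9-C7 is 1.88 Å long (bond order 0.64), C4-C7 is 2.16 Å long (0.16).

How many stages does the path have? On the shape: the blind forecast that the path would run in one stage holds: the path has a single stage.

That leaves the sequence of the two bonds to C7. On the sequence: the forecast that C4-C7 would change before C9-C7 along the path has the numbers leaning for it: the bond orders at both points put C4-C7 ahead, though not by enough on every measure for a firm call.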